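Faced with `[C@@H]1(O)[C@@H](O)[C@H](O[C@H](C[N:9]([C@H]2[C@@H]([C@@H](O)[C@@H](C(CO)=C2)O)O)CCC[CH2:4][Br:5])[C@H]1O)OC>>[C@@H]1(O)[C@@H](O)[C@H]([N+:9]2(C[C@H]3O[C@@H]([C@@H]([C@@H](O)[C@@H]3O)O)OC)CCC[CH2:4]2)C=C([C@H]1O)CO.[Br-:5]`, the forecaster thought of charge. It reasoned that one neutral molecule must here give two ions, and that in the gas phase nothing would ease their separation.

What happens here is a displacement of bromide by an amine of the same chain, which closes a ring.

In the reactant N9 bears three carbon groups, one of them the bromobutyl chain, and C4 is the end carbon of that chain, carrying Br5. N9-C4 forms and C4-Br5 breaks. The new ring has five members.

How high should the barrier be? The forecaster reasoned that the energy would climb as charge gathered on the departing bromine. It reasoned that the primary carbon C4 would help. The forecaster argued that the hydroxyl groups on the carbocycle and the sugar would reach toward the bromine and lower the barrier. The forecaster thought that the reactant might hold such contacts of its own, which would limit the gain. On that balance the forecaster guessed a value for the barrier.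

What should the two changing bonds look like at the saddle point? The forecaster reasoned that charge separation would need substantial bromide character, so C4-Br5 should be strongly stretched. It guessed that N9-C4 would be fairly advanced and somewhat longer than its final length.

Now the calculation. Energies and coordinates were obtained with OrbMol v2, a neural network potential. Throughout, the measure is gas-phase electronic energy, from the minimum at the start of the path.

Between the two sides of the step stands a reaction energy of -12.9 kcal/mol from the first minimum to the last, with the products together as an ion pair. The climb to the transition state comes out as a barrier of 19.7 kcal/mol. The blind guess of 21.0 kcal/mol for the barrier proved 1.3 kcal/mol too high. One starting conformer lies behind the barrier.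

How far have the two bonds changed at the transition state? GFN2-xTB supplied the bond orders, of Wiberg's kind. The optimised structure carries N9-C4 with a bond order of 0.28 at the saddle and C4-Br5 with a bond order of 0.58.

Next, the bond to bromine in real distances. The reactant has C4-Br5 measuring 1.96 Å in the path's first minimum, and the saddle point shows C4-Br5 measuring 2.47 Å in the transition structure. The guess of 2.55 Å for C4-Br5 was 0.08 Å too long.

That leaves the bond to nitrogen. The product has N9-C4 measuring 1.53 Å at the path's end; the transition state has N9-C4 at 2.12 Å at the saddle. The guess of 2.08 Å for N9-C4 lay 0.04 Å too short. The potential imitates ωB97M-V/def2-TZVPD.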